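How much of the ring closure is already done when you stand at the saddle point? Start with the drawing: `C=C/[CH:5]=[N+:8](/C)[CH2-:7].C/[CH:4]=[CH:1]/OC(F)(F)F>>C=C[C@@H:5]1[N:8](C)[CH2:7][C@@H:1](OC(F)(F)F)[C@@H:4]1C`. As drawn, from left to right, this step is a 1,3-dipolar cycloaddition of an azomethine ylide to an alkene. Partner A is `C=C/[CH:5]=[N+:8](\[CH2-:7])C`, which bears C5, C7 and N8, and partner B is `C/[CH:4]=[CH:1]/OC(F)(F)F`, which bears C1 and C4.

Read partner A with me. C7 is a methylene end with a formal negative charge, bound to N8, which carries a methyl group and the formal positive charge. N8 is double-bonded to C5, and C5 bears a vinyl group. Now partner B. C4 and C1 share a double bond; C4 carries a methyl group, and C1 carries an oxygen with a trifluoromethyl group on it.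

Which bonds have to form? Two: C5-C4 and C7-C1. With them a five-membered ring closes, made of N8, C5, C4, C1 and C7. C5-N8 drops to a single bond, as does C4-C1. That leaves you with two questions: how far has each new bond come at the saddle point, and which partner gives up electrons on the way?

Take the lengths. In the optimised structure of the saddle point you find C5-C4 at 2.72 Å and C7-C1 at 2.21 Å at the transition state. For comparison, the ring in the calculation has C5-C4 at 1.57 Å at the product end of the path and C7-C1 at 1.54 Å.

Lengths are one measure; bond orders are another. The bond orders are of Wiberg's kind, in the IAO basis and the charges are IAO charges, at B3LYP-D3(BJ)/def2-SVP. Which of the two new bonds has come further? The bond order of C7-C1 at the transition state, 0.34, is larger than that of C5-C4, 0.20. Counted as progress, C5-C4 has made 20% of its change in bond order at the transition state, and C7-C1 has made 33% of its change in bond order. The two forming bonds have made 27% of their change in bond order on average. And the old double bonds? The calculation has a bond order of 1.27 for C5-N8 and a bond order of 1.58 for C4-C1. So where does the saddle point lie? The saddle point is early. Is there a stop on the way? The path has a single stage.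

Which partner gives electrons? Here partner A has given up 0.16 e of charge at the transition state, and partner B has taken up 0.16 e of charge at the transition state.

Now the energies. The setting, unless another is named: electronic energy, ωB97M-V/def2-TZVP//B3LYP-D3(BJ)/def2-SVP, the gas phase, with a barrier measured from the complex of the two partners. Which pairing of frontier orbitals has the narrower gap? The gap from the HOMO of partner A to the LUMO of partner B at B3LYP-D3(BJ)/def2-SVP, 4.3 eV, is smaller than the gap from the HOMO of partner B to the LUMO of partner A at B3LYP-D3(BJ)/def2-SVP, 6.1 eV. What does it cost to bend each partner into shape? The electronic distortion energy of partner B at B3LYP-D3(BJ)/def2-SVP in the gas phase, 9.0 kcal/mol, is larger than that of partner A, 7.1 kcal/mol. Against that cost stands an electronic interaction energy of -18.0 kcal/mol between the two distorted partners at the transition state at B3LYP-D3(BJ)/def2-SVP in the gas phase.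

How high is the climb, then? The calculation gives a barrier of 9.3 kcal/mol in electronic energy above the complex of the two partners at ωB97M-V/def2-TZVP//B3LYP-D3(BJ)/def2-SVP in the gas phase. And where does the step end? It ends with a reaction energy of -57.3 kcal/mol in electronic energy between the minima at the two ends of the path at ωB97M-V/def2-TZVP//B3LYP-D3(BJ)/def2-SVP in the gas phase.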